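`CO[C:9]([O:1][CH2:6][C:7](c1cccc(F)c1)=[CH2:3])=[S:5]>>CO[C:9](=[O:1])[S:5][CH2:3][C:7](c1cccc(F)c1)=[CH2:6]` is the 3-fluorophenyl member, and `CO[C:9]([O:1][CH2:6][C:7](Oc1ccccc1)=[CH2:3])=[S:5]>>CO[C:9](=[O:1])[S:5][CH2:3][C:7](Oc1ccccc1)=[CH2:6]` is the phenoxy member. One class holds both reactions shown: taken from left to right as drawn, either one is a [3,3] rearrangement of an O-allylic thiono compound to the S-allylic thiolo compound, drawn as one step.

The single change between the two structures is the group on C7: a 3-fluorophenyl ring, bound through a ring carbon, in the 3-fluorophenyl member, and a phenoxy group, bound through its oxygen, in the phenoxy member. The left-hand side of each reaction has a methoxy group on C9, which is double-bonded to S5 and single-bonded to O1; O1 is bonded to the methylene carbon C6, C6 to C7, and C7 by a double bond to the methylene end C3. On the right-hand side, S5 links C9 to the methylene carbon C3, and C6 is the methylene end. In both reactions, the new bond S5-C3 forms and O1-C6 breaks. C9-O1 rises to a double bond, and so does C6-C7. S5-C9 drops to a single bond, and so does C7-C3. On both sides the group stands on C7, an atom whose bonds to C3 and C6 change. S5-C3 and O1-C6 lie next to C7, each through its carbon atom. Within the group, the fluorine of the 3-fluorophenyl member and the benzene ring of the phenoxy member stand further off.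

What is compared throughout is the electronic reaction energy in the gas phase; either member's reaction energy is a difference between the reactant and the product, each at its lowest located minimum: right-hand side less left-hand side; the structures of reactants and products were optimised once, at B3LYP-D3(BJ)/def2-SVP, and both levels use them; which member has the lower, that is the more negative, reaction energy is said only for differences above 1.0 kcal/mol. The reaction energies at B3LYP/def2-SVP are -14.5 kcal/mol (the 3-fluorophenyl member) and -18.7 kcal/mol (the phenoxy member); the phenoxy member's reaction energy is the lower of the two, by 4.2 kcal/mol. The 3-fluorophenyl member has a reaction energy of -15.1 kcal/mol at B3LYP-D3(BJ)/def2-SVP, the phenoxy member one of -15.0 kcal/mol; the two differ by 0.1 kcal/mol: too close to call. On paper, the phenoxy member's reaction forwards and the 3-fluorophenyl member's backwards add up to an exchange, whose energy is the phenoxy member's reaction energy less the 3-fluorophenyl member's. Between B3LYP/def2-SVP and B3LYP-D3(BJ)/def2-SVP the shifts in reaction energy are -0.6 kcal/mol for the 3-fluorophenyl member, +3.7 kcal/mol for the phenoxy member; the difference reads -4.2 kcal/mol at B3LYP/def2-SVP and +0.1 kcal/mol at B3LYP-D3(BJ)/def2-SVP and so changes by 4.3 kcal/mol. For 155 counted pairs from 135 reactions of the class, one reaction energy shifts by 1.0 kcal/mol and a pair's difference by 1.2 kcal/mol (median sizes); in eight pairs out of ten the difference changes by 1.9 kcal/mol at most; a lower member can be named at B3LYP/def2-SVP in 84 pairs: at B3LYP-D3(BJ)/def2-SVP the same member is lower in 48, the other in 3, and the call is too close in 33; the pairs counted for the class include this pair. Given a further pair from this class, take the difference as it stands at B3LYP/def2-SVP and use that value at B3LYP-D3(BJ)/def2-SVP: eight pairs out of ten stay within 1.9 kcal/mol; of the 84 ranked pairs the ranking survives in 48; single reaction energies are shifted no more than differences in this class: 1.0 kcal/mol against 1.2 kcal/mol in the median; what is measured is the change of level, not the error of either level. In this pair the difference changes by 4.3 kcal/mol, outside the rule's 1.9 kcal/mol; the ranking that can be given at B3LYP/def2-SVP, with the phenoxy member lower, is too close to call at B3LYP-D3(BJ)/def2-SVP.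

How often such an estimate holds was counted on some computed cases of the class; for further cases it may hold less often.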